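`[H]/N=[C:6]1/C[C:8]1(C)[CH3:1].N[CH:4]=[O:3]`

The ring of reacting atoms at the saddle point has six members, C6, C8, C1, H1, O3 and C4, and it belongs to the step `[H]/N=[C:6]1/C[C:8]1(C)[CH3:1].N[CH:4]=[O:3]>>[H]/N=[C:6](/C[C:8](C)=[CH2:1])[CH:4](N)[OH:3]`. In the drawn structures, `[H]/N=[C:6]1/C[C:8]1(C)[CH3:1]` carries a three-membered ring of C6, C8 and a methylene carbon. C8 bears two methyl groups, and C1 is the carbon of one of them. The partner `N[CH:4]=[O:3]` brings its carbonyl group, C4 and O3. The new bonds are C6-C4 and H1-O3. C8-C6 breaks, which opens the three-membered ring, and C1-H1 breaks as well. C8-C1 rises to a double bond, and C4-O3 drops to a single bond.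

The saddle point and the minima on both sides were optimised at B3LYP-D3(BJ)/def2-SVP. Two other levels enter as single points on those structures. How high does this saddle point stand at each of them? Which of the three comes nearest the true barrier? The second question stays open here, and the discussion covers this one saddle point alone.

Energies in this discussion follow one convention: barriers are counted from the separated molecules; unless something else is named they are given in electronic energy, in the gas phase, at B3LYP-D3(BJ)/def2-SVP. Consider the shifts ahead of the barriers themselves. For the first of the other levels, going from B3LYP-D3(BJ)/def2-SVP to B3LYP/def2-SVP//B3LYP-D3(BJ)/def2-SVP, in electronic energy in the gas phase, raises the barrier, counted from the separated molecules, by 6.5 kcal/mol. For the second, going from B3LYP-D3(BJ)/def2-SVP to M06-2X/def2-TZVP//B3LYP-D3(BJ)/def2-SVP, in electronic energy in the gas phase, raises the barrier, counted from the separated molecules, by 9.6 kcal/mol. The barriers themselves come in the same order, opening with the level of the geometry: keeping the structures of the saddle point and of the minima on both sides as B3LYP-D3(BJ)/def2-SVP gave them, the barrier in electronic energy above the separated molecules in the gas phase is 55.8 kcal/mol at B3LYP-D3(BJ)/def2-SVP, 62.3 kcal/mol at B3LYP/def2-SVP and 65.4 kcal/mol at M06-2X/def2-TZVP.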